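`C[C:8](c1ccccc1)=[N+:4]=[N-:6].N#C[C:1]#[CH:2]`

The bonds to be made are C8-C2 and N6-C1, in the reaction `C[C:8](c1ccccc1)=[N+:4]=[N-:6].N#C[C:1]#[CH:2]>>C[C@@:8]1(c2ccccc2)[N:4]=[N:6][C:1](C#N)=[CH:2]1`. As drawn, from left to right, this step is a 1,3-dipolar cycloaddition of a diazo compound to an alkyne. The diazo compound `C[C:8](c1ccccc1)=[N+:4]=[N-:6]` is a chain of three atoms: C8 is the carbon end and bears a methyl group and a phenyl group, N4 is the central nitrogen with a formal positive charge, and N6 is the terminal nitrogen with a formal negative charge. The alkyne `N#C[C:1]#[CH:2]` holds its triple bond between C1 and C2. C1 bears the cyano group, and C2 is the terminal alkyne carbon and bears one hydrogen. As drawn, the two ends of the diazo chain add across the two alkyne carbons: C8 bonds to the hydrogen-bearing C2, and N6 bonds to the cyano-bearing C1. C8-N4, drawn double in the diazo compound, drops to a single bond. C2-C1, drawn triple in the alkyne, becomes a double bond. N4-N6 is drawn double on both sides of the arrow. The formal charges on N4 and N6 are absent from the drawn product, which is neutral at every atom. That product, `C[C@:8]1(c2ccccc2)[CH:2]=[C:1](C#N)[N:6]=[N:4]1`, holds a new five-membered ring of C8, N4, N6, C1 and C2. Its C8 bears four single bonds, to the methyl group, the phenyl group, N4 and C2, and it is a stereocentre, drawn in one configuration.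

Geometries from B3LYP-D3(BJ)/def2-SVP; on them electronic energies in the gas phase, barriers from the separated molecules. From B3LYP-D3(BJ)/def2-SVP to ωB97M-V/def2-TZVP this step's barrier goes from 6.9 kcal/mol to 9.6 kcal/mol: by +2.7 kcal/mol. That move has a median of +3.7 kcal/mol in its class (226 steps computed alike) and runs from +2.8 kcal/mol to +6.4 kcal/mol in eight of ten: this step lies under the lower end of that span. The barrier at B3LYP-D3(BJ)/def2-SVP with the class's median added came within 2.7 kcal/mol of the barrier at ωB97M-V/def2-TZVP in eight of ten or more of these steps: allow for as much on a next step of the class. On this step itself 6.9 kcal/mol with the median added gives 10.6 kcal/mol, 1.0 kcal/mol from the 9.6 kcal/mol at ωB97M-V/def2-TZVP: within that allowance.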